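Bonds to make and break, in `O/C=[C:4](/O)[C:6](=[CH2:2])[NH2:9]>>O/C=[C:4](/O)[CH2:2][C-:6]=[NH2+:9]`: C4-C2 forms, C4-C6 breaks. The bonds that change in this step: a carbon-carbon bond forms, a carbon-carbon bond breaks, a carbon-nitrogen single bond becomes a double bond and a carbon-carbon double bond becomes a single bond; the members of its class, steps that start from one molecule, drawn from a public data set and recomputed here, share this pattern. In the steps of one class the same bonds change and the same ones share an atom; the members have at most 10 non-hydrogen atoms. The reactant is an open chain of four carbons, a diene with seven non-hydrogen atoms and no formal charge. C2 is the methylene end, double-bonded to C6. C6 has no hydrogen; its other two neighbours are N9, the nitrogen of an amino group, and C4. C4 carries a hydroxyl group and a double bond to the one unlabelled carbon of the chain, which bears the second hydroxyl group and one hydrogen. The unit that shifts is C4 with its double bond and both hydroxyl groups: it parts from C6 and attaches at C2, one atom along the chain. In the same step C6-N9 rises to a double bond and C6-C2 drops to a single bond. New in the product: C2 is a methylene group bonded to C4 and C6, C6 bears a formal negative charge with N9 and C2 as its two neighbours, and N9 bears a formal positive charge and two hydrogens. In this class one molecule passes through the saddle point; its barriers here are measured from the minimum at the reactant end of the path, at B3LYP-D3(BJ)/def2-SVP, gas phase, on that level's own geometries and harmonic frequencies. To the electronic barrier is added the change in zero-point energy, the energy that a molecule's vibrations keep even at absolute zero. This step has an electronic barrier of 59.5 kcal/mol; with zero-point energy it stands at 57.7 kcal/mol: a correction of -1.8 kcal/mol. -2.0 kcal/mol is the median correction over 110 of the class's steps, and -2.6 kcal/mol to -1.6 kcal/mol holds four in five of them; the step told here lies inside that range. For a further step of the class: its electronic barrier less 2.0 kcal/mol, margin 0.6 kcal/mol: enough in at least four of five counted steps. The rule's answer for this step is 57.5 kcal/mol, the calculated barrier 57.7 kcal/mol; they part by 0.2 kcal/mol: inside the margin.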